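As drawn, `C=C/[CH:6]=[N+:3](/C)[O-:5].C[C:7](C)=[CH:1]C(F)F>>C=C[C@@H:6]1[N:3](C)[O:5][C:7](C)(C)[C@@H:1]1C(F)F` is the addition of a nitrone across an alkene. On the nitrone, C6 carries a vinyl group and N3 a methyl group. On the alkene, C7 carries two methyl groups and C1 a difluoromethyl group. C6-C1 and O5-C7 form, and a five-membered ring closes. In the same step C6-N3 drops to a single bond, and C1-C7 drops to a single bond. The second member reacts with `C[C:7](C)=[CH:1][N+](=O)[O-]`, the same alkene with a nitro group in place of the difluoromethyl group. The varied group stands directly on C1, an atom that takes a new bond; the nitrone and the two methyl groups stay as they were.

The forecaster reasoned that the nitrone would be the electron-rich partner and the alkene the electron-poor one. The forecaster thought that the strength of the acceptor on C1 would control how low the barrier would be. It reasoned that a nitro group would pull density from C1 through conjugation as well as induction. It argued that a difluoromethyl group would withdraw through the sigma framework alone and would leave the alkene closer to a plain trisubstituted one. The forecaster expected the nitro member to have the lower barrier, and it guessed a definite size for the gap between the two members.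

Here the level is ωB97M-V/def2-TZVP//B3LYP-D3(BJ)/def2-SVP in the gas phase, energies are told in electronic energy and a barrier is measured from the separated molecules, save where something else is named. The blind forecast that the nitro member would have the lower barrier holds: the barrier in electronic energy above the separated molecules at ωB97M-V/def2-TZVP//B3LYP-D3(BJ)/def2-SVP in the gas phase for the nitro member, 9.6 kcal/mol, is lower than that for the difluoromethyl member, 13.5 kcal/mol. On the size of the gap, the blind forecast of 5.0 kcal/mol for the gap by which the nitro member would lie below the other, both barriers taken in electronic energy above the separated molecules at ωB97M-V/def2-TZVP//B3LYP-D3(BJ)/def2-SVP in the gas phase, came out 1.1 kcal/mol too large, which counts as a hit. In the calculation, the barrier in electronic energy above the separated molecules at ωB97M-V/def2-TZVP//B3LYP-D3(BJ)/def2-SVP in the gas phase of the nitro member lies 3.9 kcal/mol below that of the difluoromethyl member. The barrier in electronic energy above the separated molecules at B3LYP-D3(BJ)/def2-SVP in the gas phase for the nitro member, 6.2 kcal/mol, is lower than that for the difluoromethyl member, 8.3 kcal/mol.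

The structures of the two transition states come next, and here bond orders are Wiberg bond orders in the IAO basis, at B3LYP-D3(BJ)/def2-SVP. Both have the exo shape, with a ring of five reacting atoms. The varied group stands on C1. The bond to ask about next is C6-C1. For this bond, the two members are about the same in the C6-C1 distance and the share of its change in bond order that C6-C1 has made, all at the transition state. The optimised structures have 2.22 Å for C6-C1 and 2.04 Å for O5-C7 at the transition state of the difluoromethyl member, beside 2.25 Å for C6-C1 and 1.86 Å for O5-C7 at the transition state of the nitro member. O5-C7 is the other new bond, and it closes on C7, the carbon with the two methyl groups. Across the pair, the share of its change in bond order that O5-C7 has made at the transition state of the nitro member, 56%, is larger than that at the transition state of the difluoromethyl member, 41%. Taking each structure by itself, O5-C7 and C6-C1 are about equally far along at the transition state of the difluoromethyl member, whereas at the transition state of the nitro member, C6-C1 is less advanced than O5-C7. The step ends in the rings `C=C[C@H]1[C@@H](C(F)F)C(C)(C)ON1C` and `C=C[C@H]1[C@@H]([N+](=O)[O-])C(C)(C)ON1C`, and for these the reaction energy in electronic energy between the separate, relaxed molecules of the two sides at ωB97M-V/def2-TZVP//B3LYP-D3(BJ)/def2-SVP in the gas phase for the difluoromethyl member, -31.9 kcal/mol, and that for the nitro member, -31.0 kcal/mol, are about the same.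

Does the O5-C7 distance at the transition state go along with the barrier here? In this pair the lower barrier in electronic energy above the separated molecules at ωB97M-V/def2-TZVP//B3LYP-D3(BJ)/def2-SVP in the gas phase goes with the shorter O5-C7 distance at the transition state.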